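`COC[N:1]=[N+:9]=[N-:2].COC[CH:5]=[C:8](C)C`

Five atoms make up the ring in which the bonds change: N1, N9 and N2 from one molecule, C8 and C5 from the other. A sceptic starts from the drawing and trusts nothing else yet. The reaction as drawn is `COC[N:1]=[N+:9]=[N-:2].COC[CH:5]=[C:8](C)C>>COC[N:1]1[N:9]=[N:2][C:8](C)(C)[C@H:5]1COC`. The step drawn here, read from left to right, is a 1,3-dipolar cycloaddition of an azide to an alkene.

Check the labels one at a time. N1 carries a methoxymethyl group and stands at one end of the chain of three nitrogens, N9 sits in the middle with a formal positive charge, and N2 stands at the other end with a formal negative charge. On the other molecule, C5 carries a hydrogen and a methoxymethyl group, and C8 carries two methyl groups. C5 and C8 are joined by a double bond. Two bonds form, N1-C5 and N2-C8. C5-C8 drops to a single bond, and N1-N9 drops to a single bond as well. In the product as drawn, N1, N9, N2, C8 and C5 stand in a ring, the formal charges on N9 and N2 are gone, and C8 carries both methyl groups.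

That much is drawing. Everything beyond it has to come from the calculation, and its terms need stating. To fix them, here the level is B3LYP-D3(BJ)/def2-SVP in the gas phase, energies are told in electronic energy and a barrier is measured from the complex of the two partners, save where something else is named. Likewise, by bond order is meant the Wiberg bond order in the IAO basis, by charge the IAO charge. The path has a single stage.

Now the claims, one at a time. Where does the transition state lie? The transition state lies at 43% of the stretch of the path in which the bonds change. What stands between N1 and C5, and between N2 and C8, at that place? The point at 43% of the stretch of the path in which the bonds change has an electronic energy at B3LYP-D3(BJ)/def2-SVP in the gas phase of 19.9 kcal/mol above the complex of the two partners, with 2.17 Å for N1-C5 (bond order 0.31), 2.13 Å for N2-C8 (0.35).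

How high is the barrier, stated plainly? The calculation finds a 19.9 kcal/mol barrier above the complex of the two partners, in electronic energy at B3LYP-D3(BJ)/def2-SVP in the gas phase. Beside it stands a 25.0 kcal/mol barrier above the complex of the two partners, in electronic energy at ωB97M-V/def2-TZVP//B3LYP-D3(BJ)/def2-SVP in the gas phase.

How far have the bond changes come at the transition state? Judged by how far the bond changes have come at the transition state, 34% on average (under 40% early, over 60% late), the transition state is early; the per cent of the stretch says where it lies on the way, which is another measure.

The atoms to watch are the same four: N1 and C5, N2 and C8. What lengths and bond orders do N1-C5 and N2-C8 reach close to the end of the stretch? The point at 98% of the stretch of the path in which the bonds change has an electronic energy at B3LYP-D3(BJ)/def2-SVP in the gas phase of 10.2 kcal/mol below the complex of the two partners, with 1.62 Å for N1-C5 (bond order 0.88), 1.56 Å for N2-C8 (0.91). The point at 98% of that stretch is not the path's end: its energy stands 11.9 kcal/mol above the minimum at the product end of the path. The calculation gives a -22.1 kcal/mol reaction energy between the minima at the two ends of the path, in electronic energy at B3LYP-D3(BJ)/def2-SVP in the gas phase.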